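`CC(C)C[Si:7](C)(C)[CH2:9][C:5]#[N:4]`

This case concerns one silicon centre and one cyano group, and its reading starts from the drawn structures. Si7 carries two methyl groups and an isobutyl group, and its fourth bond goes to the methylene carbon C9. C9 holds two hydrogens and the cyano group, whose carbon is C5 and whose nitrogen is N4. Neither side of the equation carries a formal charge, and neither structure contains a ring. The step as drawn is `CC(C)C[Si:7](C)(C)[CH2:9][C:5]#[N:4]>>CC(C)C[Si:7](C)(C)[N:4]=[C:5]=[CH2:9]`.

The step drawn here, read from left to right, is a 1,3 shift of silicon from carbon to nitrogen in alpha-silyl nitriles.

Comparing the two sides, Si7-N4 forms and Si7-C9 breaks. C9-C5, a single bond on the left, gains double-bond character, and C5-N4 is drawn triple on the left and double on the right. The two methyl groups and the isobutyl group stay on Si7, and the two hydrogens stay on C9. C5 stands between N4 and C9 on both sides, and N4, which carries no substituent on the left, holds Si7 on the right. All of this can be read from the drawing. The drawing leaves open how the two silicon bonds change relative to each other, where the transition state lies and how high it stands.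

For the energies that follow, unless the sentence names something else, read every energy as electronic energy at B3LYP-D3(BJ)/def2-SVP in the gas phase and every barrier as measured from the minimum at the reactant end of the path. For the bonds, the bond orders are of Wiberg's kind, in the IAO basis.

Do Si7-C9 and Si7-N4 change together or one after the other? Along the path Si7-C9 changes before Si7-N4. The path runs in one stage. In numbers, Si7-C9 reaches half of its change at 30% of the stretch of the path in which the bonds change, and Si7-N4 reaches half of its change at 56% of that stretch.

Where on the way does the transition state lie? The transition state comes at 41% of that stretch. The climb to that point comes to a barrier of 54.4 kcal/mol at B3LYP-D3(BJ)/def2-SVP in the gas phase, in electronic energy, above the minimum at the reactant end of the path, set beside a barrier of 51.9 kcal/mol at ωB97M-V/def2-TZVP//B3LYP-D3(BJ)/def2-SVP in the gas phase, in electronic energy, above the minimum at the reactant end of the path.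

Which of the two silicon bonds has come further at the transition state? Si7-C9 is further along than Si7-N4 at the transition state. And what is the position of the transition state in terms of bond order? At the transition state the two forming and breaking bonds stand, on average, at 47% of their change in bond order; under 40% counts as early and over 60% as late, so it is central; the per cent of the stretch measures something else, the place on the way.

Si7-N4 and Si7-C9 remain the two bonds to watch beyond the transition state: the point at 51% of the stretch of the path in which the bonds change has an electronic energy at B3LYP-D3(BJ)/def2-SVP in the gas phase of 51.1 kcal/mol above the minimum at the reactant end of the path, with 2.20 Å for Si7-N4 (bond order 0.33), 2.57 Å for Si7-C9 (0.12). Staying with Si7, N4 and C9, the point at 100% of that stretch has an energy of 15.1 kcal/mol, with 1.82 Å for Si7-N4 (bond order 0.72), 3.39 Å for Si7-C9 (0.03). From the point at 100% of that stretch the energy has 7.5 kcal/mol yet to fall to the minimum at the product end of the path. The step carries a 7.6 kcal/mol reaction energy at B3LYP-D3(BJ)/def2-SVP in the gas phase, in electronic energy, between the minima at the two ends of the path.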